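Note to self, on one step where a single molecule falls into two. The forecaster had the structures, the list of changing bonds, the level and the medium. No energy, length, bond order or charge from the calculation reached it. Start where it started, with the drawing: `[H]/N=[C:3](/[NH:7][C:2](=C)C)[NH:9]N>>C=[C:2](C)[NH:9]N.N=[C:3]=[NH:7]`.

Reading the left side: C3 carries three nitrogens, namely the imino nitrogen, N7 and N9. N7 links C3 to C2, and C2 bears a methylene end and a methyl group. N9 bears a terminal amino group. Reading the right side: N9 now sits on C2, which gives `C=[C:2](C)[NH:9]N`, and C3 keeps N7 and the imino nitrogen, which gives `N=[C:3]=[NH:7]`. Bond by bond, N9-C2 forms, N7-C2 breaks, N9-C3 breaks, and N7-C3 rises to a double bond. C2, N7, C3 and N9 are the reacting atoms, and at the transition state they form a ring of four atoms.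

Now the forecast, kept to what led to its final guesses. The forecaster reasoned that a four-centre shift of this kind would be costly because N9 would have to bridge two carbons at once with poor overlap. It argued that no low-lying pathway would avoid this. The forecaster judged that the methylene end would keep C2 somewhat electron rich, and that N9 would come in as a reluctant nucleophile. Both points should push the barrier up. The forecaster reasoned that the step would trade a conjugated guanidine for a cumulene and an enehydrazine, and that this trade should cost energy overall. An uphill step was thought to place the saddle point on the product side. The forecaster expected both breaking bonds to be clearly stretched there. It expected N9-C3 to stay the shorter of the two because C3 should gain cumulene stabilisation. It concluded that the transition state would be late.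

Now to the calculation, where what follows is electronic energy at ωB97M-V/def2-TZVP on geometries from B3LYP-D3(BJ)/def2-SVP in the gas phase wherever nothing else is named, with each barrier counted from the minimum at the reactant end of the path. The opening question is how high the climb is. The barrier in electronic energy above the minimum at the reactant end of the path in the gas phase, always with the saddle point and the minima on both sides as optimised at B3LYP-D3(BJ)/def2-SVP, comes to 70.9 kcal/mol at B3LYP-D3(BJ)/def2-SVP, 70.1 kcal/mol at M06-2X/def2-TZVP and 68.8 kcal/mol at ωB97M-V/def2-TZVP. The blind forecast of 48.0 kcal/mol for the barrier in electronic energy above the minimum at the reactant end of the path at ωB97M-V/def2-TZVP//B3LYP-D3(BJ)/def2-SVP in the gas phase lies 20.8 kcal/mol under the calculated value.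

Next, the geometry of the two breaking bonds, starting on the C2 side. The path opens with N7-C2 at 1.41 Å at the reactant end of the path and reaches N7-C2 at 1.77 Å at the transition state. The forecast of 2.02 Å for N7-C2 is 0.25 Å longer than the calculated value. On the C3 side, the path opens with N9-C3 at 1.40 Å at the reactant end of the path and reaches N9-C3 at 1.52 Å at the transition state. The forecast of 1.90 Å for N9-C3 is 0.38 Å longer than the calculated value. The bond being made comes in with N9-C2 at 1.67 Å and ends with N9-C2 at 1.40 Å at the product end of the path.

Now the bonding itself: the charges are IAO charges and the bond orders are of Wiberg's kind, in the IAO basis, at B3LYP-D3(BJ)/def2-SVP. The ring of four atoms carries an N9-C2 bond order of 0.66 at the transition state, an N7-C2 bond order of 0.56 and an N9-C3 bond order of 0.81. On the remaining side of the ring stands an N7-C3 bond order of 1.33. For the charges, take the two atoms of that remaining side. The path opens with a charge of -0.32 e on N7 at the reactant end of the path and reaches a charge of -0.46 e on N7 at the transition state. Its partner has a charge of 0.32 e on C3 at the reactant end of the path and then a charge of 0.31 e on C3 at the transition state.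

How far has each bond come? N9-C2 has covered 60% of the way to its product bond order, while N7-C2 has covered 49% of the way to its product bond order. N9-C3 has covered 25% of the way to its product bond order, and N7-C2 is further along than N9-C3 at the transition state. Along the path N9-C2 changes before N9-C3. On average the three forming and breaking bonds stand at 45% of their change in bond order at the transition state. The blind forecast that the transition state would be late does not hold: the saddle point is central.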